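In `c1(O)c(OC)ccc([C@H]2OC[C@]3([C@@H]2CO[C@@H]3c2ccc(OC)c([c:3]2)OC[CH:8]=[CH2:2])O)c1>>[C@@H]12[C@]([C@H](OC1)c1ccc(OC)c3[c:3]1[CH2:2][CH:8]CO3)(O)CO[C@@H]2c1cc(O)c(cc1)OC`, one bond has to be made, C2-C3, and none is drawn as breaking; C2-C8 becomes a single bond. The change drawn is an attack of an aryl radical on an allyl group that makes a six-membered ring. C3 is the aryl carbon that carries the radical centre, and it stands between the ring carbon bearing the allyloxy oxygen and the ring carbon bearing the fused ether rings. C2 is the terminal methylene of the allyl group, and its neighbour C8 is joined to the methylene next to that oxygen. In the product the unpaired electron sits on C8, inside the new ring, and C2 is a ring methylene bonded to C3. What does the drawing leave open? How close have C2 and C3 come at the saddle point, and how far has C2-C8 stretched there? How large is the barrier, and where does the step finish? The transition state has C2-C3 at 2.33 Å at the saddle point and C2-C8 at 1.34 Å at the transition state. For the two sides of the step, the computation gives C2-C8 at 1.32 Å at the path's start and C2-C8 at 1.49 Å at the path's product end, with C2-C3 of length 1.52 Å at the path's product end. Now the energies. Geometries and energies were produced by OrbMol v2 (a neural network potential). For what comes next, counting starts at the starting minimum, in gas-phase electronic energy. In the calculation the step has a barrier of 4.2 kcal/mol. For the overall change there is a reaction energy that comes to -38.4 kcal/mol from one end of the path to the other. The barrier comes from a single initial conformer. The potential stands in for ωB97M-V with def2-TZVPD.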